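What could the forecaster see? It saw the drawing of one molecule going to another, the bonds that change, the level and the medium. What lay out of its sight was every number of the calculation. The whole step runs `C[C:1](C)(/[CH:6]=[CH:3]/Br)[S:5][C:2]#[N:7]>>C[C:1](C)=[CH:6][C@@H:3](Br)[N:7]=[C:2]=[S:5]`. As drawn, from left to right, this step is a [3,3]-sigmatropic rearrangement of an allylic cyanate or thiocyanate to an isocyanate or isothiocyanate.

What does the drawing itself offer? On the left, C1 carries two methyl groups, S5 and C6. S5 is joined to C2 of the cyano group, whose other atom is N7. C6 is double-bonded to C3, and C3 bears the bromine. On the right, N7-C3 forms and S5-C1 breaks. C6-C3 drops to a single bond and C1-C6 rises to a double bond. C2-S5 rises to a double bond as well, and N7-C2 drops from a triple to a double bond. At the transition state the reacting atoms form a ring of six atoms.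

Three things have to be known: how high the barrier stands, how long the two bonds are at the saddle point, and where on the path the saddle point lies. What can the structures alone say on these? The forecaster reasoned that the bond from S5 to tertiary C1 would be weak. It expected any positive charge on C1 to be well stabilized as the sulfur departed. The forecaster pictured a transition state like an ion pair, with S5-C1 stretched considerably and N7-C3 only partly formed. The forecaster thought the bromine beside the forming bond would keep N7-C3 from becoming too short. The forecaster argued that the trisubstituted alkene and the isothiocyanate group would make the step exergonic, and it reasoned that this would lower the barrier. The forecaster judged that the breaking bond would be well advanced and that the forming bond would be partly made. It concluded that the transition state would be central on balance. The forecaster guessed a figure for the barrier and for each of the two lengths.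

Now the calculation, and an energy means nothing until its terms are fixed: what follows is free energy (low modes after Grimme, 1 atm) at ωB97M-V/def2-TZVP on geometries from B3LYP-D3(BJ)/def2-SVP in the gas phase, with each barrier counted from the minimum at the reactant end of the path, wherever nothing else is named. Where do the two ends of the path stand against each other? The step comes with a -4.5 kcal/mol reaction energy at ωB97M-V/def2-TZVP//B3LYP-D3(BJ)/def2-SVP in the gas phase, in free energy (low modes after Grimme, 1 atm), between the minima at the two ends of the path. And how high is the saddle point between them? The calculation puts the step at a barrier of 25.6 kcal/mol at ωB97M-V/def2-TZVP//B3LYP-D3(BJ)/def2-SVP in the gas phase, in free energy (low modes after Grimme, 1 atm), above the minimum at the reactant end of the path. The blind forecast of 23.0 kcal/mol for the barrier in free energy (low modes after Grimme, 1 atm) above the minimum at the reactant end of the path at ωB97M-V/def2-TZVP//B3LYP-D3(BJ)/def2-SVP in the gas phase lies 2.6 kcal/mol under the calculated value.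

Next, the geometry. How close have the two atoms of the new bond come? The path ends with N7-C3 at 1.40 Å at the product end of the path, and the saddle point has N7-C3 at 2.18 Å at the transition state. The forecast of 2.15 Å for N7-C3 is 0.03 Å shorter than the calculated value and counts as a hit.

And the bond that goes? The path starts from S5-C1 at 1.92 Å at the reactant end of the path, and the optimised saddle point has S5-C1 at 2.84 Å at the transition state. The forecast of 2.50 Å for S5-C1 is 0.34 Å shorter than the calculated value.

Lengths are one measure, and the remaining question needs another. For that question, the bond orders are of Wiberg's kind, in the IAO basis and the charges are IAO charges, at B3LYP-D3(BJ)/def2-SVP. What has happened to the bonds around the ring that neither form nor break? The saddle point has C2-S5 with a bond order of 1.54 at the transition state and C1-C6 with a bond order of 1.50. On the other side stand N7-C2 with a bond order of 2.38 and C6-C3 with a bond order of 1.39.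

What happens to the charges at the two ends of the thiocyanate group? The path starts with S5 with a charge of 0.19 e at the reactant end of the path, and the saddle point has S5 with a charge of -0.07 e at the transition state. At the other end, the reactant side carries N7 with a charge of -0.23 e at the reactant end of the path, and the saddle point carries N7 with a charge of -0.33 e at the transition state.

Does the path pass through anything on the way? Along the path the bonds change in one stage. In what sequence do the two drawn bonds move? Along the path S5-C1 changes before N7-C3. Where do they stand at the saddle point? The calculation finds N7-C3 with a bond order of 0.28 at the transition state and S5-C1 with a bond order of 0.19. At the transition state, N7-C3 is less advanced than S5-C1. N7-C3 stands at 26% of its change in bond order at the transition state, and S5-C1 stands at 79% of its change in bond order. The two forming and breaking bonds have made 53% of their change in bond order on average, with a synchronicity of 0.50 at the transition state. The blind forecast that the transition state would be central holds: the saddle point is central.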